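On seeing `CC(O)CC(C)C(=O)O`, the forecaster thought of a fragmentation of the retro-aldol kind. The labelled reaction is `CC([C:7](O)=[O:5])[CH2:9][CH:4](C)[OH:3]>>C[CH:4]=[O:3].CC1[C:7](O)([OH:5])[CH2:9]1`. The drawn structures fix what has to change. In the reactant H3 is bonded to the hydroxyl oxygen O3, which is bonded to C4. C4 is bonded to the methylene carbon C9. C7 is the carbon of the carboxylic acid group, and O5 is its doubly bonded oxygen. One carbon, which bears a methyl group, separates C9 from C7. Between reactant and products, O3-H3 breaks and O5-H3 forms. C4-C9 breaks and C9-C7 forms. C4-O3 rises to a double bond, and C7-O5 drops to a single bond. The products are acetaldehyde, `C[CH:4]=[O:3]`, and `CC1[CH2:9][C:7]1(O)[OH:5]`. The second product holds a three-membered carbon ring in which one carbon bears two hydroxyl groups. At the saddle point the reacting atoms O3, H3, O5, C7, C9 and C4 form a ring of six atoms.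

The forecaster reasoned that the product side should be costly in energy. It reasoned that the stabilisation of the carboxyl group would be given up and that a three-membered ring would have to be built. The new aldehyde carbonyl group was expected to pay back only a part of that cost. The forecaster concluded that the transition state should be late. The barrier was expected to stand clearly above the reaction energy. The forecaster argued that C9 would have to swing from C4 to C7 with poor orbital overlap. It thought that C9 would be carbanion-like or radical-like at the transition state. The methyl groups were expected to offer scant stabilisation. The forecaster judged the hydrogen transfer between the two oxygens to be easy in itself. It reasoned that negative charge building on O5 would draw H3 over. H3 was expected to sit essentially on O5 at the transition state, so that O3-H3 should be long there. The forecaster assumed that the heavy atoms would then carry the main motion. The closing contact C9-C7 was expected to be substantially closed at the transition state.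

The RGD1 data set reports no path followed from this saddle point at a DFT level; it assigned the saddle point to this reaction with a trained classifier. The saddle point and the energies are the set's: electronic energies at B3LYP-D3/TZVP in the gas phase, each side as the set optimised it, each molecule on its own. Ours, at B3LYP-D3(BJ)/def2-SVP on the set's geometries, are the bond orders (Wiberg, IAO basis) and the IAO charges.

The geometry comes first. For the closing carbon-carbon contact the optimised saddle point has C9-C7 measuring 1.90 Å at the transition state. On that distance, the forecast of 1.75 Å for C9-C7 came out 0.15 Å too short, which counts as a hit. The partner bond of C9 appears as C4-C9 measuring 2.24 Å. The hydrogen between the two oxygens is located by two distances. The calculation finds O3-H3 measuring 1.31 Å and O5-H3 measuring 1.11 Å. The forecast of 1.60 Å for O3-H3 came out 0.29 Å too long.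

The bond orders tell how much of each bond is present at this one geometry. For the two forming bonds, the bond order of O5-H3 at the transition state, 0.53, is larger than that of C9-C7, 0.46. For the two breaking bonds, the bond order of C4-C9 at the transition state, 0.38, and that of O3-H3, 0.34, are about the same. The two carbon-oxygen bonds of the ring of reacting atoms appear as C4-O3 with a bond order of 1.44 at the transition state and C7-O5 with a bond order of 1.25. Each bond order can be set against its values in reactant and product, which gives a share of change. Among the forming bonds, C9-C7 has made 48% of its change in bond order at the transition state, and O5-H3 has made 60% of its change in bond order. Among the breaking bonds, C4-C9 has made 61% of its change in bond order, and O3-H3 has made 60% of its change in bond order. Across the set, the four forming and breaking bonds have made 58% of their change in bond order on average. The spread among these shares is condensed into a synchronicity of 0.95 at the transition state. As to where the saddle point stands between the two sides, the blind forecast that the transition state would be late does not hold: this is a central transition state.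

The energies remain. The products lie at a 48.2 kcal/mol reaction energy. For the way back, the computed energies leave an 18.5 kcal/mol reverse barrier above the separate products. In the forward direction the saddle point stands for a barrier of 66.8 kcal/mol above the reactant. Regarding this height, the blind forecast of 85.0 kcal/mol for the barrier came out 18.2 kcal/mol too high.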